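`C/[CH:9]=[CH:2]\OC(F)(F)F.C1CC1[C:6](=[O:7])[O:5][OH:10]`

Reading the drawing as a chemist would, start with the alkene. C2 carries the trifluoromethoxy group and C9 carries a methyl group, and a double bond joins the two carbons. The other partner has a cyclopropyl ring on the carbonyl carbon C6. C6 holds the carbonyl oxygen O7 and is also bonded to O5, and O5 is joined to O10, which carries H10. The reaction as drawn is `C/[CH:9]=[CH:2]\OC(F)(F)F.C1CC1[C:6](=[O:7])[O:5][OH:10]>>C[C@H:9]1[C@@H:2](OC(F)(F)F)[O:10]1.C1CC1[C:6]([OH:7])=[O:5]`. As drawn, from left to right, this step is an epoxidation of an alkene by a peracid (the Prilezhaev reaction).

The bookkeeping is plain. C9-O10, C2-O10 and H10-O7 form, while O10-H10 and O10-O5 break. The products are a three-membered ring with one oxygen in it and a carboxylic acid that keeps its cyclopropyl ring.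

The forecaster reasoned that the oxygen-oxygen bond should stretch and the new carbon-oxygen bonds should start to form while H10 stayed on O10. It reasoned that H10 would hop over to O7 only past the transition state, so the C9-O10 change should come before the H10-O7 change. The forecaster expected the way down from the transition state to run in two stages, oxygen transfer and then proton relay. The forecaster reasoned that an electron-rich alkene and a strongly exothermic reaction should give an early transition state. The forecaster guessed a figure for the barrier on those same grounds.

Now to the calculation. The setting, unless another is named: electronic energy, B3LYP-D3(BJ)/def2-SVP, the gas phase, with a barrier measured from the complex of the two partners. Here by bond order is meant the Wiberg bond order in the IAO basis.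

Take O10 and its two carbons, C9 and C2, along with H10 and O5: at 4% of the stretch of the path in which the bonds change, the electronic energy at B3LYP-D3(BJ)/def2-SVP in the gas phase is 10.3 kcal/mol above the complex of the two partners, with C9-O10 at 2.40 Å (bond order 0.06), C2-O10 at 2.42 Å (0.05), H10-O7 at 1.68 Å (0.12), O10-H10 at 1.00 Å (0.74), O10-O5 at 1.50 Å (0.90).

Where does the transition state lie? 41% of the stretch of the path in which the bonds change lies before the transition state.

How far have the bonds moved by then? The blind forecast that the transition state would be early holds: at the transition state the several forming and breaking bonds stand, on average, at 29% of their change in bond order; under 40% counts as early and over 60% as late, so it is early; the per cent of the stretch measures something else, the place on the way.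

What about the peroxide bond at that point? At the transition state, O10-O5 is further along than O10-H10.

And the two bonds to H10? At the transition state, H10-O7 and O10-H10 are about equally far along.

The climb to the transition state comes out as a 30.0 kcal/mol barrier in electronic energy above the complex of the two partners at ωB97M-V/def2-TZVP//B3LYP-D3(BJ)/def2-SVP in the gas phase. The path's own figure is a 20.6 kcal/mol barrier in electronic energy above the complex of the two partners at B3LYP-D3(BJ)/def2-SVP in the gas phase. The blind forecast of 12.0 kcal/mol for the barrier in electronic energy above the complex of the two partners at B3LYP-D3(BJ)/def2-SVP in the gas phase turned out 8.6 kcal/mol too low.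

Do the bonds change together or one after the other? The blind forecast that C9-O10 would change before H10-O7 along the path holds: along the path C9-O10 changes before H10-O7. For the oxygen-oxygen bond, along the path O10-O5 changes before O10-H10. As for the hydrogen, along the path H10-O7 and O10-H10 change together. In numbers, O10-O5 reaches half of its change at 42% of the stretch of the path in which the bonds change, and H10-O7 reaches half of its change at 75% of that stretch.

The blind forecast that the path would run in two stages does not hold: the path runs in one stage.

Turn now to H10 and its two oxygens, O7 and O10, and read the carbons and O5 alongside them: at 97% of the stretch of the path in which the bonds change, the electronic energy at B3LYP-D3(BJ)/def2-SVP in the gas phase is 29.2 kcal/mol below the complex of the two partners, with C9-O10 at 1.54 Å (bond order 0.86), C2-O10 at 1.59 Å (0.83), H10-O7 at 1.00 Å (0.70), O10-H10 at 1.60 Å (0.15), O10-O5 at 2.32 Å (0.02).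

The path goes on beyond the point at 97% of that stretch: the energy there is still 24.9 kcal/mol above the minimum at the product end of the path. The calculation gives a -54.1 kcal/mol reaction energy in electronic energy between the minima at the two ends of the path at B3LYP-D3(BJ)/def2-SVP in the gas phase.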